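What sits around the reacting atoms? In `C#[C:1][C:8](C)=O` the carbonyl carbon C8 carries a methyl group, the carbonyl oxygen and the alkynyl carbon C1, which is part of a terminal triple bond. In `[H]/N=[CH:5]\N` the carbon C5 carries the hydrogen H5, an amino group and an imine nitrogen.

Which bonds have to change? C1-H5 forms and C8-C5 forms. C5-H5 breaks and C8-C1 breaks. The products are `[H]/N=[C:5](\N)[C:8](C)=O` and `C#[CH:1]`, so the acetyl group and the hydrogen swap places between C5 and C1. At the transition state the four reacting atoms form a ring of four atoms.

What would one expect from the drawings alone? The forecaster reasoned that an exchange of two strong sigma bonds in a four-membered ring should cost a great deal of energy. It reasoned that the electrophilic acyl carbon, the carbanion-like ethynyl leaving group and a carbene-like C5 flanked by two nitrogens should take something off that cost. The forecaster pictured H5 as a proton sitting between its two carbons and expected it to be somewhat stretched from both. The forecaster argued that the carbonyl carbon could take on an addition-like, partly tetrahedral shape, so that C5 could bind to C8 while C1 was still attached. The forecaster concluded that C8-C5 should be fairly short and should be the further along of the two forming bonds.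

The RGD1 data set gives the saddle point and the energies: electronic energies at B3LYP-D3/TZVP in the gas phase, each side as the set optimised it, each molecule on its own. Ours, on the set's geometries, are the bond orders (Wiberg, IAO basis) and the IAO charges, at B3LYP-D3(BJ)/def2-SVP. The set assigned the saddle point to this reaction with a trained classifier, and it reports no path followed from it at a DFT level.

How long are the four bonds at the saddle point? The optimised structure has 1.38 Å for C1-H5 and 2.04 Å for C8-C5 and 1.41 Å for C5-H5 and 1.94 Å for C8-C1 at the transition state. On the hydrogen's new contact: the forecast of 1.45 Å for C1-H5 is 0.07 Å longer than the calculated value and counts as a hit. The forecast of 1.75 Å for C8-C5 is 0.29 Å shorter than the calculated value.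

How far has each bond come? For the breaking pair, C5-H5 has made 65% of its change in bond order, and C8-C1 has made 60% of its change in bond order. For the forming pair, C1-H5 has made 38% of its change in bond order, and C8-C5 has made 38% of its change in bond order. As for the two forming bonds side by side, the blind forecast that C8-C5 would be further along than C1-H5 at the transition state does not hold: C8-C5 and C1-H5 are about equally far along at the transition state.

Where does the saddle point stand between the two sides? On average the four forming and breaking bonds stand at 50% of their change in bond order at the transition state, and the transition state is central.

How high is the barrier? The calculation finds a 77.8 kcal/mol barrier above the separate reactants. With regard to this height, the blind forecast of 82.0 kcal/mol for the barrier lies 4.2 kcal/mol over the calculated value.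

How do the two sides compare? The products come out with a reaction energy that comes to -4.8 kcal/mol. The way back faces a reverse barrier of 82.5 kcal/mol above the separate products.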